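`C[C:5]([CH:6]=[CH2:8])=[CH2:1].C[N:4]=[O:3]>>C[C:5]1=[CH:6][CH2:8][N:4](C)[O:3][CH2:1]1`

`CC(=O)[C:5]([CH:6]=[CH2:8])=[CH2:1].C[N:4]=[O:3]>>CC(=O)[C:5]1=[CH:6][CH2:8][N:4](C)[O:3][CH2:1]1`

Each of the two reactions drawn here, read from left to right, is a hetero-Diels-Alder reaction of a diene with a heterodienophile.

What stays the same in the methyl member and the acetyl member is the heterodienophile, nitrosomethane, with a methyl group on N4 and a double bond between N4 and O3, and the four-carbon chain of the diene, C1, C5, C6, C8, with double bonds at C1-C5 and C6-C8 and a single bond at C5-C6. Two bonds form in each reaction: C8-N4 joins the outer carbon C8 to nitrogen, and C1-O3 joins the outer carbon C1 to oxygen. No bond breaks outright. C1-C5, C6-C8 and N4-O3 each drop to a single bond, and C5-C6 rises to a double bond. The one group that differs stands on C5. In the methyl member it is a methyl group, which makes the diene isoprene; in the acetyl member it is an acetyl group, bonded to C5 through its carbonyl carbon. C5 is an inner carbon of the diene and forms neither new bond; it stands next to C1, which gains the bond to O3. Each product is a six-membered ring running C1, C5, C6, C8, N4, O3, with the methyl group still on N4 and the group of C5 now on a ring carbon of the double bond.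

A gap is called only where it is larger than 1.0 kcal/mol; the zero of both barriers is the separated molecules; the kind of energy and the medium stay the same throughout: electronic energy, in the gas phase; one set of geometries, from B3LYP-D3(BJ)/def2-SVP, serves both levels. At M06-2X/def2-TZVP the barrier is 13.5 kcal/mol for the methyl member and 8.4 kcal/mol for the acetyl member; the acetyl member's is the lower by 5.1 kcal/mol. The barriers at ωB97M-V/def2-TZVP are 14.8 kcal/mol for the methyl member and 9.6 kcal/mol for the acetyl member; between the two lies a gap of 5.2 kcal/mol, the acetyl member being the lower. The methyl member's barrier moves by +1.3 kcal/mol from M06-2X/def2-TZVP to ωB97M-V/def2-TZVP, the acetyl member's by +1.2 kcal/mol; taken as the acetyl member's barrier less the methyl member's, the gap is -5.1 kcal/mol at M06-2X/def2-TZVP and -5.2 kcal/mol at ωB97M-V/def2-TZVP, a move of 0.1 kcal/mol. Taking the counted pairs of the class together, 527 pairs of 530 reactions, a single barrier moves by a median of 0.5 kcal/mol, the gap of a pair by a median of 0.2 kcal/mol, signs left aside; eight of ten gaps keep within 0.4 kcal/mol; where the gap is called at M06-2X/def2-TZVP, in 379 pairs, the order holds at ωB97M-V/def2-TZVP in 361, turns in none and is too close to call in 18; this pair is among those counted. With a further pair of the class in view, the estimate of the gap at ωB97M-V/def2-TZVP is the gap at M06-2X/def2-TZVP, to within 0.4 kcal/mol in eight cases of ten; a single barrier is another matter: its median move, 0.5 kcal/mol, is at least twice the gap's, 0.2 kcal/mol; how true either level is lies outside these numbers. With 0.1 kcal/mol, the move of this pair's gap lies within the 0.4 kcal/mol that eight of ten keep; the pair's order holds: the acetyl member has the lower barrier at M06-2X/def2-TZVP and at ωB97M-V/def2-TZVP.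

How often such an estimate holds was counted on some computed cases of the class; for further cases it may hold less often.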